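`C/[C:7](N)=[C:3](/C)C[C:5](O)=[O:8]`

Which bonds have to be made and broken between C3, C5, C7 and O8 in `C/[C:7](N)=[C:3](/C)C[C:5](O)=[O:8]>>C[C@:7]1(N)[O:8][C@:5]2(O)C[C@@:3]21C`? The bonds that change in this step: a carbon-carbon bond forms, a carbon-oxygen bond forms, a carbon-carbon double bond becomes a single bond and a carbon-oxygen double bond becomes a single bond; the members of its class, steps that start from one molecule, drawn from a public data set and recomputed here, share this pattern. Of a structure only the changing bonds, and which of them have an atom in common, decide on membership; 9 non-hydrogen atoms is the largest member's size.

What are you looking at on the left? You have one open-chain molecule, a carboxylic acid. Its chain runs from the acid carbon C5, which carries the carbonyl oxygen O8 and a hydroxyl group, through a methylene carbon to C3. C3 bears a methyl group and is double-bonded to C7, and C7 bears a methyl group and an amino group.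

Now take the changes bond by bond. C5-C3 forms between the acid carbon and the alkene carbon next to the methylene carbon. C7-O8 forms between the carbonyl oxygen and the alkene carbon with the amino group. C7-C3 drops to a single bond, and C5-O8 drops to a single bond.

What do you have on the right? You have a bicyclic molecule with no double bond. Its C5-C3 bond is shared by a three-membered ring, made of C3, the methylene carbon and C5, and a four-membered ring, made of C3, C5, O8 and C7. C5 now bears a hydroxyl group, C7 a methyl and an amino group, C3 a methyl group, and O8 is the ring oxygen between C5 and C7.

Electronic energies in the gas phase, barriers from the minimum at the reactant end of the path; both levels on geometries from B3LYP-D3(BJ)/def2-SVP. 61.7 kcal/mol at M06-2X/def2-TZVP, 60.5 kcal/mol at ωB97M-V/def2-TZVP: this step's barrier moves by -1.2 kcal/mol between the two. Eight of ten of the 118 steps of its class computed alike show a move between -2.7 kcal/mol and -0.7 kcal/mol, with a median of -1.8 kcal/mol: this step lies inside that span. The barrier at ωB97M-V/def2-TZVP of a next step computed alike is estimated by its barrier at M06-2X/def2-TZVP with the class's median added, give or take 1.1 kcal/mol: eight of ten or more of the counted steps lay inside. This step's own barriers, 61.7 kcal/mol at M06-2X/def2-TZVP and 60.5 kcal/mol at ωB97M-V/def2-TZVP, differ by 1.2 kcal/mol; the class's median added gives a sum of 59.9 kcal/mol, 0.6 kcal/mol away: within the allowance. This step is itself among the 118 steps counted.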